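Here is the reaction, `C1CC[CH:9]=[N+:8]([O-:5])C1.C[N:2]=[CH2:1]>>C[N:2]1[O:5][N:8]2CCCC[C@H:9]2[CH2:1]1`: the bonds to make are C9-C1 and O5-N2, and of the double bonds C9-N8 drops to a single bond, as does C1-N2. As drawn, from left to right, this step is a 1,3-dipolar cycloaddition of a nitrone to an imine. This way round is one of two ways in which these two partners could add; calculation alone does not settle which way such partners take in an experiment.

What is `[O-:5][N+:8]1=[CH:9]CCCC1`? It is a six-membered ring with the nitrone unit built into it: N8 carries a formal positive charge, O5 carries a formal negative charge, and C9 bears one hydrogen and a ring methylene group. What is `[CH2:1]=[N:2]C`? It is the imine, with C1 as a methylene end and a methyl group on N2. And what do you have at the end, in `C[N:2]1[CH2:1][C@@H:9]2CCCC[N:8]2[O:5]1`? A new five-membered ring runs through N2, O5, N8, C9 and C1, and it shares the C9-N8 edge with the six-membered ring. Neither formal charge is left on N8 or O5. C9 now has four different neighbours, C1, N8, a ring carbon and its hydrogen, and the product is drawn with a defined configuration there.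

Nothing was optimised in a solvent model: the gas-phase geometries are kept, and the energy in such a model is computed on them as they are; as its zero a barrier has the separated molecules; the barriers told here are electronic energies, all at B3LYP-D3(BJ)/def2-SVP. This step's barrier stands at 20.4 kcal/mol in the gas phase and at 21.3 kcal/mol in a conductor-like polarizable continuum model of toluene; the shift with the change of medium is +0.9 kcal/mol. With 63 steps of this class counted, a median shift of +1.9 kcal/mol is found, and a span of +1.2 kcal/mol to +2.5 kcal/mol for eight of ten; this step, itself not counted, lies below that span; most steps with a note of their own were left out of such counts, and so was this one. Should a further step of the class come up, the barrier in the conductor-like model of toluene is estimated as the one in the gas phase plus 1.9 kcal/mol, the margin being 0.7 kcal/mol, the farthest that the span runs from its median; the margin is on the shift alone, not on how true the continuum model is. Taking this step as the case, 20.4 kcal/mol plus 1.9 kcal/mol is 22.3 kcal/mol, while the conductor-like model of toluene gives 21.3 kcal/mol; the two lie 1.0 kcal/mol apart, outside the margin; without the 1.9 kcal/mol of the rule the gap is 0.9 kcal/mol, the smaller of the two: here the 1.9 kcal/mol takes the estimate further off. The path computed for this step runs through the endo saddle point, though the exo one is lower in energy.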